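The question: for the step `CC(=O)[C-:9]([N+:8](CC(C)C)=[CH2:3])[C:7](C)=[O:2]>>CC(=O)[C:9]1=[C:7](C)[O:2][CH2:3][N:8]1CC(C)C`, how high is the barrier, and how far does that number differ from one level of theory to the next?

One bond has to be made: C3-O2 forms, joining the methylene end on N8 to the carbonyl oxygen on C7. C7-O2 drops to a single bond, N8-C3 drops to a single bond, and C9-C7 rises to a double bond. No pair of atoms comes apart as drawn.

The step drawn here, read from left to right, is a ring closure of an acyl azomethine ylide to a 4-oxazoline.

The reactant carries a formal positive charge on N8 and a formal negative charge on C9. C9 holds two acetyl groups, and one of them takes part through C7 and O2. The other acetyl group stays on C9, and the isobutyl group stays on N8. The product carries no formal charge, and its ring has five atoms: O2, C3, N8, C9 and C7.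

The saddle point between these minima has the carbonyl of the spectator acetyl group turned s-cis to the forming double bond beside it. It and the minima on both sides were optimised at B3LYP-D3(BJ)/def2-SVP in the gas phase. Every other level in this answer is a single-point energy on those structures. What does going from the geometry's own level to each other level do to the barrier? How high is the barrier at each level? What reaction energy does each level give?

Barriers are counted from the reactant at its lowest located minimum; unless something else is named they are given in electronic energy, in the gas phase, at B3LYP-D3(BJ)/def2-SVP.

First the geometry's own level: at B3LYP-D3(BJ)/def2-SVP, in electronic energy, the D3(BJ) dispersion term moves the barrier, counted from the reactant at its lowest located minimum, by 0.3 kcal/mol, which counts as about the same. The next case has a new functional and a new basis set: set against B3LYP-D3(BJ)/def2-SVP, M06-2X/6-311+G(d,p)//B3LYP-D3(BJ)/def2-SVP raises the barrier, counted from the reactant at its lowest located minimum, by 3.4 kcal/mol, both in electronic energy in the gas phase. With that basis set kept and another functional in place, set against B3LYP-D3(BJ)/def2-SVP, ωB97X-D/6-311+G(d,p)//B3LYP-D3(BJ)/def2-SVP raises the barrier, counted from the reactant at its lowest located minimum, by 1.3 kcal/mol, both in electronic energy in the gas phase. That same functional on the basis set of the geometry's own level is the remaining case: set against B3LYP-D3(BJ)/def2-SVP, ωB97X-D/def2-SVP//B3LYP-D3(BJ)/def2-SVP moves the barrier, counted from the reactant at its lowest located minimum, by 0.1 kcal/mol, which counts as about the same, both in electronic energy in the gas phase.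

How high is the barrier itself? In the calculation, keeping the structures of the saddle point and of the minima on both sides as B3LYP-D3(BJ)/def2-SVP gave them, the barrier in electronic energy above the reactant at its lowest located minimum in the gas phase is 2.1 kcal/mol at B3LYP-D3(BJ)/def2-SVP, 2.4 kcal/mol at B3LYP/def2-SVP, 5.4 kcal/mol at M06-2X/6-311+G(d,p), 3.4 kcal/mol at ωB97X-D/6-311+G(d,p) and 2.1 kcal/mol at ωB97X-D/def2-SVP.

Now the reaction energies. The ring closure from `C=[N+](CC(C)C)[C-](C(C)=O)C(C)=O` to `CC(=O)C1=C(C)OCN1CC(C)C` comes with a reaction energy in electronic energy between the separate, relaxed molecules of the two sides at B3LYP-D3(BJ)/def2-SVP in the gas phase that comes to -10.6 kcal/mol. The next level in the same order has a reaction energy in electronic energy between the separate, relaxed molecules of the two sides at B3LYP/def2-SVP//B3LYP-D3(BJ)/def2-SVP in the gas phase that comes to -12.4 kcal/mol. For the third level, the calculation finds a reaction energy in electronic energy between the separate, relaxed molecules of the two sides at M06-2X/6-311+G(d,p)//B3LYP-D3(BJ)/def2-SVP in the gas phase that comes to -12.8 kcal/mol. The fourth has a reaction energy in electronic energy between the separate, relaxed molecules of the two sides at ωB97X-D/6-311+G(d,p)//B3LYP-D3(BJ)/def2-SVP in the gas phase that comes to -12.8 kcal/mol. The remaining level closes the list with a reaction energy in electronic energy between the separate, relaxed molecules of the two sides at ωB97X-D/def2-SVP//B3LYP-D3(BJ)/def2-SVP in the gas phase that comes to -15.3 kcal/mol.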